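The drawing comes first: `OC[CH:7]([NH2:1])[CH2:5]O.[O:3]=[CH2:8]>>[H]/[N:1]=[CH:7]/CO.O[CH2:5][CH2:8][OH:3]`. In the amino diol `[NH2:1][CH:7](CO)[CH2:5]O`, C7 is the central carbon: it carries the amino group, whose nitrogen is N1 and one of whose hydrogens is H1, along with one hydrogen of its own and two hydroxymethyl arms. C5 is the carbon of one of those arms, directly bonded to C7, and it bears a hydroxyl group and two hydrogens. The partner `[CH2:8]=[O:3]` is formaldehyde, with C8 doubly bonded to O3 and carrying two hydrogens. The steps of one class all share one pattern of changing bonds between the same elements; in this step a carbon-carbon bond forms, a hydrogen-oxygen bond forms, a carbon-carbon bond breaks, a hydrogen-nitrogen bond breaks, a carbon-nitrogen single bond becomes a double bond and a carbon-oxygen double bond becomes a single bond; the members are steps that start from two molecules, taken from a public data set and computed anew. The sorting looks at the changing bonds and at which of them share an atom, at nothing beyond in the molecules; the members hold up to 10 non-hydrogen atoms. Every atom in the drawing is formally uncharged. C5-C7 breaks, which takes the hydroxyl-bearing carbon C5 off the central carbon, and C5-C8 forms, which puts that same carbon on the formaldehyde carbon. H1-N1 breaks and O3-H1 forms, which moves the amino hydrogen H1 onto the formaldehyde oxygen. C7-N1 rises to a double bond, and C8-O3 drops to a single bond. At the saddle point the reacting atoms C7, C5, C8, O3, H1 and N1 form a ring of six atoms. New in the products are the two-carbon chain of `O[CH2:5][CH2:8][OH:3]`, with a hydroxyl group on each end, one of them made of O3 and H1, and the imine `[H]/[N:1]=[CH:7]/CO`, where N1 now bears one hydrogen and C7 bears one hydrogen and the remaining hydroxymethyl arm. In this class two molecules meet at the saddle point; its barriers here are measured from the separated molecules, at B3LYP-D3(BJ)/def2-SVP, on that level's own geometries and harmonic frequencies, each gas ideal at 1 atm, 298.15 K. A free energy of activation holds more than the electronic barrier: the changes in zero-point energy and thermal enthalpy, and the entropy change times minus the temperature. This step has an electronic barrier of 62.4 kcal/mol; in free energy it stands at 72.1 kcal/mol: a correction of +9.7 kcal/mol. Taken alone the entropy term amounts to +11.4 kcal/mol; joining two freely moving molecules into one unit at the saddle point trades translation and rotation for vibration. Four in five of 92 counted steps of the class show a correction from +9.6 kcal/mol to +12.6 kcal/mol, median +11.3 kcal/mol; this step's correction lies inside that range. On a further step of the class add 11.3 kcal/mol to the electronic barrier and keep a margin of 1.7 kcal/mol: that held in at least four of five counted steps. Tried on this step: 62.4 kcal/mol and 11.3 kcal/mol add up to 73.7 kcal/mol; the calculation gives 72.1 kcal/mol: 1.6 kcal/mol off, inside the margin. With the geometries unchanged, a better level, ωB97M-V/def2-TZVP, gives this step an electronic barrier of 73.4 kcal/mol.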